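Which bonds change in this palladium step? Here is the step: `[Pd:6]([C@@H:4]([CH2:3]c1cnc(NC(NS(=O)(c2cccc(c2)CC)=O)=O)s1)C(OC)=O)(<-[P:2](c1c(cccc1)-c1c(cccc1OC)OC)(C1CCCCC1)C1CCCCC1)[Br:1]>>[PdH:6]<-1([Br:1])(<-[P:2](C2CCCCC2)(c2ccccc2-c2c(OC)cccc2OC)C2CCCCC2)<-[CH:4](C(=O)OC)=[CH:3]1c1sc(nc1)NC(=O)NS(=O)(c1cccc(CC)c1)=O` As drawn, Pd6-H3 forms, and C3-H3 breaks; C3 joins Pd6 as part of the bound alkene. The change drawn is a beta-hydride elimination at palladium. Read the rest of the drawing outward from the metal. C4 carries a methyl ester, and C3 carries a thiazole ring, which bears a urea chain ending in a sulfonyl group on an ethylbenzene ring. In the starting complex Pd6 holds a dimethoxybiphenylyl dicyclohexylphosphine and bromide. Behind both energies and geometries stands OrbMol v2 (a neural network potential). It is not drawn, but at the start H3 and C3 are already held by Pd6, an agostic contact. On Pd6, C4 lies opposite P2 at the start and the former H3 opposite Br1 at the end, and no rearranged form was computed. At the end the two groups on the bound alkene stand on opposite sides of the double bond.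

A blind forecaster saw a note on the starting form, the drawing and the kind of step, and no number. It reasoned that the cost of opening a site and bringing the bond to the metal had already been paid, leaving only a short slide of H3 from C3 to the metal within a compact ring, so it judged the barrier small. It saw C4 and P2 as strong donors placed in a strained opposition, and thought that relieving this would help, with H3 arriving opposite the weak bromide and the new alkene ending opposite the phosphine. It weighed the ester on C4 as pulling electron density from the carbon-metal bond and strengthening it, which raised the barrier a little, yet it also counted the ester and the thiazole ring on C3 as making the forming alkene a good acceptor. The ring, it thought, also weakened C3-H3 and stabilised the developing alkene. The biaryl phosphine, it reasoned, kept the metal low-coordinate, its methoxy ring perhaps shielding the open face without blocking the motion. It took hydride formation at palladium to be fairly late at such a saddle point, and so pictured the new metal-hydrogen bond as nearly formed and C3-H3 as well stretched, with real contact left between H3 and C3.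

Now the calculation, and first the travelling hydrogen. In the starting form C3-H3 is 1.22 Å, at the top of the barrier 1.66 Å, and at the top of the barrier Pd6-H3 is 1.54 Å, in the final form 1.52 Å. On C3-H3 at the transition state the forecaster named 1.50 Å, which is 0.16 Å too short. On Pd6-H3 at the saddle the forecaster gave 1.60 Å, which is 0.06 Å too long. Watch the carbons next: Pd6-C3 goes from 2.27 Å in the starting form to 2.28 Å at the top of the barrier, and Pd6-C4 is 2.05 Å in the starting form, 2.17 Å at the top of the barrier and 2.31 Å in the final form. C4-C3 comes to 1.41 Å at the top of the barrier, against 1.48 Å in the starting form and 1.36 Å in the final form. The remaining contacts complete the set: Pd6-P2 reads 2.31 Å at the top of the barrier, against 2.36 Å in the starting form and 2.27 Å in the final form, and in the starting form Pd6-Br1 is 2.46 Å, at the top of the barrier 2.51 Å, in the final form 2.54 Å.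

OrbMol v2 was fitted to ωB97M-V/def2-TZVPD; a small network taught at this level on similar steps corrected the electronic energies. Now follow the climb from the start to the top, and the descent on the far side. Barriers count from the starting form, as gas-phase electronic energy. The step has to clear a 2.5 kcal/mol barrier. A single starting conformer underlies the barrier. The guess of 5.0 kcal/mol for the barrier ended up 2.5 kcal/mol too high. The end lies at 0.9 kcal/mol against the start, which counts as level. Keep two cautions beside those figures. One barrier of the step, forward or back, is near the error of the method. The electronic energies hold no zero-point energy, while a hydrogen moves in this step. Only this one step of the cycle was calculated.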